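In `COC(=O)[C:7](/[CH:2]=[N:9]/c1cccc(OC)c1)=[N+:4]=[N-:8]>>COC(=O)[c:7]1[cH:2][n:9](-c2cccc(OC)c2)[n:8][n:4]1`, one bond has to be made: N9-N8 forms, joining the imine nitrogen N9 to the terminal diazo nitrogen N8. No bond has to be broken, and every other atom keeps its drawn neighbours. C7 carries the ester group and N9 carries the aryl ring on both sides of the arrow. The product `COC(=O)c1cn(-c2cccc(OC)c2)nn1` is drawn with a five-membered ring. As drawn, from left to right, this step is a ring closure of an alpha-diazoimine to a 1,2,3-triazole.

How high is the saddle point on the way to the N9-N8 bond? One saddle point can be quoted as several numbers, so which number is meant by the barrier? What changes with the kind of energy, with the level of theory, and with a continuum solvent?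

A common footing comes before any answer: what follows is electronic energy at ωB97M-V/def2-TZVP on geometries from B3LYP-D3(BJ)/def2-SVP in the gas phase wherever nothing else is named, with each barrier counted from the reactant at its lowest located minimum. On that footing the calculation finds a 9.6 kcal/mol barrier in electronic energy above the reactant at its lowest located minimum at ωB97M-V/def2-TZVP//B3LYP-D3(BJ)/def2-SVP in the gas phase.

The kinds of energy can now be taken in turn. Next in line stands a 9.4 kcal/mol barrier in electronic energy with zero-point energy above the reactant at its lowest located minimum at ωB97M-V/def2-TZVP//B3LYP-D3(BJ)/def2-SVP in the gas phase. Then comes an 8.8 kcal/mol barrier in enthalpy above the reactant at its lowest located minimum at ωB97M-V/def2-TZVP//B3LYP-D3(BJ)/def2-SVP in the gas phase. The ladder continues with a 10.2 kcal/mol barrier in free energy (harmonic, 1 atm) above the reactant at its lowest located minimum at ωB97M-V/def2-TZVP//B3LYP-D3(BJ)/def2-SVP in the gas phase. A different handling of the vibrations gives a 10.0 kcal/mol barrier in free energy (low modes after Grimme, 1 atm) above the reactant at its lowest located minimum at ωB97M-V/def2-TZVP//B3LYP-D3(BJ)/def2-SVP in the gas phase. The standard state of a dissolved species is the reference concentration at which its free energy is stated. Referred to such a concentration, the saddle point stands at a 10.2 kcal/mol barrier in free energy (harmonic, 1 M) above the reactant at its lowest located minimum at ωB97M-V/def2-TZVP//B3LYP-D3(BJ)/def2-SVP in the gas phase. Its companion value is a 10.0 kcal/mol barrier in free energy (low modes after Grimme, 1 M) above the reactant at its lowest located minimum at ωB97M-V/def2-TZVP//B3LYP-D3(BJ)/def2-SVP in the gas phase. The same comparison is available on the level of the geometries: going from electronic energy to free energy (harmonic, 1 M) at B3LYP-D3(BJ)/def2-SVP in the gas phase moves the barrier, counted from the reactant at its lowest located minimum, by 0.6 kcal/mol, which counts as about the same.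

What becomes of the number when the structures stay fixed and the level of theory alone is exchanged? With the saddle point and the minima on both sides kept as optimised at B3LYP-D3(BJ)/def2-SVP, the barrier in electronic energy above the reactant at its lowest located minimum in the gas phase comes to 6.9 kcal/mol at B3LYP-D3(BJ)/def2-SVP, 6.3 kcal/mol at B3LYP-D3(BJ)/6-31G(d), 10.4 kcal/mol at M06-2X/6-31G(d), 9.4 kcal/mol at ωB97X-D/6-311+G(d,p) and 9.6 kcal/mol at ωB97M-V/def2-TZVP. Taken one at a time, set against B3LYP-D3(BJ)/def2-SVP, B3LYP-D3(BJ)/6-31G(d)//B3LYP-D3(BJ)/def2-SVP moves the barrier, counted from the reactant at its lowest located minimum, by 0.6 kcal/mol, which counts as about the same, both in electronic energy in the gas phase. In the next pairing, set against B3LYP-D3(BJ)/def2-SVP, M06-2X/6-31G(d)//B3LYP-D3(BJ)/def2-SVP raises the barrier, counted from the reactant at its lowest located minimum, by 3.4 kcal/mol, both in electronic energy in the gas phase. In the last pairing, set against B3LYP-D3(BJ)/def2-SVP, ωB97X-D/6-311+G(d,p)//B3LYP-D3(BJ)/def2-SVP raises the barrier, counted from the reactant at its lowest located minimum, by 2.5 kcal/mol, both in electronic energy in the gas phase.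

There remains the continuum solvent, treated with two models for each of two solvents. For the one pair, going from the gas phase to a conductor-like polarizable continuum model of acetonitrile at B3LYP-D3(BJ)/def2-SVP, in electronic energy, moves the barrier, counted from the reactant at its lowest located minimum, by 0.4 kcal/mol, which counts as about the same, and going from the gas phase to the SMD (solvation model based on density) continuum model of acetonitrile at B3LYP-D3(BJ)/def2-SVP, in electronic energy, moves the barrier, counted from the reactant at its lowest located minimum, by 0.2 kcal/mol, which counts as about the same. For the other pair, going from the gas phase to a conductor-like polarizable continuum model of toluene at B3LYP-D3(BJ)/def2-SVP, in electronic energy, moves the barrier, counted from the reactant at its lowest located minimum, by 0.2 kcal/mol, which counts as about the same, and going from the gas phase to the SMD (solvation model based on density) continuum model of toluene at B3LYP-D3(BJ)/def2-SVP, in electronic energy, moves the barrier, counted from the reactant at its lowest located minimum, by 0.5 kcal/mol, which counts as about the same.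

The path ends at the triazole. The step has a -19.2 kcal/mol reaction energy in electronic energy between the minima at the two ends of the path at ωB97M-V/def2-TZVP//B3LYP-D3(BJ)/def2-SVP in the gas phase. The ring closure shows a -14.8 kcal/mol reaction energy in electronic energy between the minima at the two ends of the path at B3LYP-D3(BJ)/def2-SVP in the gas phase.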